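Question: which bonds change in the step `COCC(=O)[N:3]=[S@:8](C)[CH2:9][CH:6]=[C:7](C)C>>COCC(=O)[N:3]([S:8]C)[C:7](C)(C)[CH:6]=[CH2:9]`, and what does the calculation give for its barrier?

C7-N3 has to be made and C9-S8 has to be broken. As drawn, from left to right, this step is a [2,3] rearrangement of an allyl sulfilimine to an N-allyl sulfenamide. The reactant is a neutral molecule, and its reacting atoms N3, S8, C9, C6 and C7 are linked in that sequence. S8 is drawn as a stereocentre and carries a methyl group, C9 and N3, with the nitrogen-sulfur bond drawn double. N3 also carries a methoxyacetyl group through its carbonyl carbon. C9 is a methylene carbon joined to C6, which bears one hydrogen and stands in a double bond to C7. C7 bears two methyl groups and no hydrogen. In the product, N3 has three single bonds, to S8, to the carbonyl carbon and to C7. S8 has two single bonds, to N3 and to its methyl group, and is drawn with no stereo mark. C7-C6 drops to a single bond. C6-C9 rises to a double bond, and C9 becomes the terminal methylene end of a vinyl group on C7.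

Every structure stays as optimised in the gas phase; a solvent model changes the energy alone; every barrier here is an electronic energy at B3LYP-D3(BJ)/def2-SVP; a barrier is counted from the reactant at its lowest located minimum. In a conductor-like polarizable continuum model of acetonitrile this step's barrier is 18.0 kcal/mol; in the SMD (solvation model based on density) continuum model of acetonitrile it is 17.7 kcal/mol; the shift with the change of model is -0.3 kcal/mol. Among the steps counted for the class, 43 in all, the shift of the barrier has -0.7 kcal/mol as its median and -0.8 kcal/mol to -0.4 kcal/mol as the span of eight in ten; this step is one of the counted; it lies above that span. For a further step that belongs to this class, the class's rule gives that step's barrier in the SMD model of acetonitrile as the one in the conductor-like model of acetonitrile less 0.7 kcal/mol; the margin on that is 0.3 kcal/mol, the span's greatest distance from the median; the margin tells how well the one model's barrier can stand in for the other's, nothing on either model's accuracy. Taking this step as the case, 18.0 kcal/mol less 0.7 kcal/mol is 17.3 kcal/mol; in the SMD model of acetonitrile the calculation finds 17.7 kcal/mol; the two lie 0.4 kcal/mol apart, outside the margin; without the 0.7 kcal/mol of the rule the gap is 0.3 kcal/mol, the smaller of the two: here the 0.7 kcal/mol takes the estimate further off. On the same geometries the more reliable ωB97M-V/def2-TZVP puts this step's gas-phase barrier 10.2 kcal/mol higher than B3LYP-D3(BJ)/def2-SVP does.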